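In `[H]/N=[C:8](/N)[CH2:4][C:1](C)(N)[NH2:2]>>C[C:1](N)=[CH2:4].N=[C:8](N)[NH2:2]`, C8-N2 forms, C4-C8 breaks and C1-N2 breaks. In this step a carbon-nitrogen bond forms, a carbon-carbon bond breaks, a carbon-nitrogen bond breaks and a carbon-carbon single bond becomes a double bond; the steps of its class, steps that start from one molecule, taken from two public data sets and computed anew, all share this pattern of bonds between the same elements. The class takes in which changing bonds share an atom and leaves out all else in a structure; in size the members go up to 10 non-hydrogen atoms. The reactant `[H]/N=[C:8](/N)[CH2:4][C:1](C)(N)[NH2:2]` is an open chain of four carbons, running from the amidine carbon C8 through the methylene carbon C4 and C1 to a methyl group. C8 bears an imine nitrogen, which carries one hydrogen, and an amino group. C4 bears two hydrogens and nothing else beyond its links to C8 and C1. C1 holds two amino groups on the one carbon, N2 and a second one, beside the methyl group and C4; it has no hydrogen. N2 is a primary amino group with two hydrogens, and it is the group that passes from C1 to C8. At the saddle point the reacting atoms C1, N2, C8 and C4 form a ring of four atoms. In the enamine `[CH2:4]=[C:1](C)N`, C1-C4 rises to a double bond, with the methyl group and the other amino group on C1 and a terminal methylene at C4. C8 ends in guanidine `N=C(N)N` bearing three nitrogens. On geometries from B3LYP-D3(BJ)/def2-SVP throughout: electronic energies in the gas phase, with barriers from the minimum at the reactant end of the path. At B3LYP/def2-SVP this step's barrier is 63.2 kcal/mol, at B3LYP-D3(BJ)/def2-SVP 62.6 kcal/mol: a move by -0.6 kcal/mol. The 419 steps of its class computed alike show -0.5 kcal/mol in the median for that change, eight of ten between -1.5 kcal/mol and +0.1 kcal/mol: this step lies inside that span. A small median move, -0.5 kcal/mol: the allowance is what to mind; take the barrier at B3LYP/def2-SVP of a next step computed alike and add the median of its class; the barrier at B3LYP-D3(BJ)/def2-SVP should lie within 1.0 kcal/mol of that: eight of ten or more of the counted steps lay inside. Two distances for this step: 0.6 kcal/mol between its barriers at B3LYP/def2-SVP and at B3LYP-D3(BJ)/def2-SVP as they stand, 0.1 kcal/mol once the median is added (62.7 kcal/mol): the latter is within the allowance. This step belongs to the 419 steps counted.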